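`c1ccc([C:9]#[N+:3][CH2-:7])cc1.COCC[C:4]#[CH:5]`

I take the drawing atom by atom. One partner has a phenyl ring on C9. C9 is triple-bonded to N3, and N3 bears the formal plus charge. C7 is bonded to N3. It is a methylene end with the formal minus charge. The other partner has a triple bond between C4 and C5. C5 is the terminal carbon and carries a hydrogen. C4 carries a chain of two methylene groups that ends in a methoxy group.

Here is the step as drawn: `c1ccc([C:9]#[N+:3][CH2-:7])cc1.COCC[C:4]#[CH:5]>>COCC[C:4]1=[CH:5][C:9](c2ccccc2)=[N:3][CH2:7]1`

As drawn, from left to right, this step is a 1,3-dipolar cycloaddition of a nitrile ylide to an alkyne.

Now the bookkeeping, read from the drawing. Two bonds form: C9-C5 and C7-C4. The phenyl carbon meets the terminal alkyne carbon. The methylene end meets the carbon with the chain. C5-C4 and C9-N3 are each drawn triple on the left and double on the right. The product holds a five-membered ring. Its members are C9, N3, C7, C4 and C5. The phenyl ring stays on C9, the chain stays on C4, and the hydrogen stays on C5. That settles what the structures tell me. The rest has to come from the calculation.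

I fix the conventions now. Unless something else is named, an energy here is an electronic energy at B3LYP-D3(BJ)/def2-SVP in the gas phase, and a barrier is counted from the complex of the two partners. Bond orders are Wiberg bond orders in the IAO basis and charges are IAO charges.

I keep my eyes on two pairs of atoms, C9 with C5 and C7 with C4. At 3% of the stretch of the path in which the bonds change the electronic energy at B3LYP-D3(BJ)/def2-SVP in the gas phase is 8.5 kcal/mol above the complex of the two partners, with C9-C5 at 2.66 Å (bond order 0.07), C7-C4 at 2.87 Å (0.06).

Where does the transition state lie? The transition state lies at 28% of the stretch of the path in which the bonds change.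

How far have the two forming bonds come at that point? The two forming bonds have made 19% of their change in bond order at the transition state, on average: by that measure (under 40% early, over 60% late) it is early; where it lies on the way, in per cent of the stretch, is another measure.

How high is the barrier? The calculation gives a barrier in electronic energy above the complex of the two partners at B3LYP-D3(BJ)/def2-SVP in the gas phase that comes to 11.1 kcal/mol. Beside it stands a barrier in electronic energy above the complex of the two partners at ωB97M-V/def2-TZVP//B3LYP-D3(BJ)/def2-SVP in the gas phase that comes to 12.9 kcal/mol.

I note one plain statement on the profile and move on. The path has a single stage.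

I go on along the path, to the far part of the stretch. My two pairs again: C9 with C5, C7 with C4. At 98% of the stretch of the path in which the bonds change the electronic energy at B3LYP-D3(BJ)/def2-SVP in the gas phase is 58.9 kcal/mol below the complex of the two partners, with C9-C5 at 1.68 Å (bond order 0.99), C7-C4 at 1.54 Å (0.99). At 98% of that stretch the path is not yet at its end: the energy there lies 30.5 kcal/mol above the minimum at the product end of the path. The whole step comes out with a reaction energy in electronic energy between the minima at the two ends of the path at B3LYP-D3(BJ)/def2-SVP in the gas phase that comes to -89.4 kcal/mol.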